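At the reactant end of the path, before any bond has started to change, there is one molecule, a cyclic ketone with a five-membered ring of carbon atoms. The reaction as drawn is `CC(C)[C:1]1=[CH:3][CH2:6][C:8](=[O:2])[C@@H:9]1C>>CC(C)/[C:1]([CH:3]=[CH2:6])=[CH:9]\C.[C-:8]#[O+:2]`. The step drawn here, read from left to right, is a cheletropic loss of carbon monoxide from a cyclic ketone to a diene.

Reading the reactant `CC(C)[C:1]1=[CH:3][CH2:6][C:8](=[O:2])[C@@H:9]1C` around its ring gives C1, C3, C6, C8 and C9, with C9 joined back to C1. C8 is the carbonyl carbon: it bears O2 by a double bond, carries no hydrogen, and has C6 and C9 as its two ring neighbours. C1 and C3 share the carbon-carbon double bond of the ring. C1 bears the isopropyl group and no hydrogen, and C3 bears one hydrogen. C6 is a methylene group standing between C3 and C8. C9 stands between C8 and C1, bears one hydrogen and a methyl group, and is the one stereocentre of the reactant as drawn. The two carbons that hold C8 in the ring differ, then: C6 carries two hydrogens, C9 one hydrogen and a methyl group.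

In the step, C6-C8 breaks and C9-C8 breaks, and C8 departs with O2. Every other change falls on a bond already present in the ketone. C6-C3 rises to a double bond, C1-C9 rises to a double bond, and C3-C1 drops to a single bond. The one double bond between carbons in the ring gives way to two double bonds in the open chain C6, C3, C1, C9. C8-O2 goes from the double bond of the ketone to the triple bond of carbon monoxide, `[C-:8]#[O+:2]`, drawn with a negative formal charge on C8 and a positive one on O2. The other product is the diene `[CH2:6]=[CH:3]/[C:1](=[CH:9]/C)C(C)C`, with eight carbon atoms. One of its ends is C6, now an unsubstituted methylene end; the other is C9, with its hydrogen and its methyl group. Of the two inner carbons, C3 keeps its hydrogen and C1 keeps the isopropyl group.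

A bond's progress is the share made of its change in Wiberg bond order from end to end of the path; the energies, electronic, in the gas phase, at B3LYP-D3(BJ)/def2-SVP, count from the minimum at the reactant end of the path. The barrier comes to 52.4 kcal/mol, the reaction energy to +28.9 kcal/mol. The saddle point has C6-C8 at 2.12 Å (bond order 0.41) and C9-C8 at 2.10 Å (bond order 0.41). 58%: so far, on the mean, the two breaking bonds have come at the saddle point; over 333 steps of the class, computed alike, the median is 58%, and the middle eight tenths run from 56% to 60%: this step lies inside that span. Up to a reaction energy of +28.4 kcal/mol, their median, these steps make up the less uphill half, with saddle points at a median of 57%; the other half at 58%: within a point of each other: in this class the two halves do not part; this step is of the more uphill half. Beside two other classes computed alike, from the most downhill on, each with its median reaction energy and the median of how far the bonds have come at its saddle points: 196 steps of the kind a retro-Diels-Alder loss of dinitrogen from the bicyclic adduct of an azine and an alkene: -35.2 kcal/mol, 39%; 90 steps of the kind a [3,3]-sigmatropic rearrangement of an allylic imidate to an amide (the Overman type): -19.1 kcal/mol, 45%; this step's own class, 333 steps: +28.4 kcal/mol, 58%. Within 2 points of the median of this step's class: there lie eight of ten or more of its steps, and so much a next step of the class has to allow for.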